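I begin from the reaction as drawn: `N#Cc1ccc([CH2:6][C:5](=[O:7])[N-:2][Br:1])cc1>>N#Cc1ccc([CH2:6][N:2]=[C:5]=[O:7])cc1.[Br-:1]`.

The forecaster's first thought was that the benzylic carbon C6 would shift from C5 to N2 as the bromide left.

The step drawn here, read from left to right, is a Hofmann rearrangement of an N-haloamide anion to an isocyanate and a halide ion.

I read the drawing carefully before going on. C6 is a methylene carbon sitting between the ring and C5. C5 carries O7 and N2. N2 carries Br1 and the formal negative charge. The ring bears a cyano group at the para position. C6-N2 forms. C6-C5 breaks. N2-Br1 breaks. C5-N2 rises to a double bond. Bromide stands alone on the right as an anion. Those are my fixed points, and I commit to them.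

Now I follow the forecaster's reasoning on the barrier. The forecaster reasoned that C6 could stabilize partial positive character through the ring. It argued that the para cyano group would lower the migratory aptitude of C6. It thought that the negative charge of the amidate would help push the carbon toward nitrogen. The forecaster assumed that the polar continuum would stabilize the departing bromide and the charge-separated transition state. It inferred one figure for the barrier from these features.

Next comes its reasoning on the geometry. The forecaster reasoned that the leaving group would have to be largely gone for the migration to proceed. It expected N2-Br1 to be stretched well beyond its normal length. It expected C6-C5 to be stretched but still partly bonded. It thought that bond breaking and bond forming would have come about equally far. It concluded that the transition state would be central.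

Now I go to the calculation. My plan is fixed: the three drawn bonds one at a time, then the bond orders, then the charges, and the energy at the end.

I start with the carbon-carbon bond that has to break. The optimised structure has C6-C5 measuring 1.55 Å at the reactant end of the path. At the saddle point I find C6-C5 measuring 1.80 Å at the transition state. The forecast of 1.95 Å for C6-C5 came out 0.15 Å too long, which counts as a hit.

How long is the bond to bromine? The calculation has N2-Br1 measuring 1.96 Å at the reactant end of the path. At the saddle point I get N2-Br1 measuring 2.57 Å at the transition state. The forecast of 2.40 Å for N2-Br1 came out 0.17 Å too short.

That leaves the bond that forms. I note C6-N2 measuring 2.12 Å, and I set beside it C6-N2 measuring 1.44 Å at the product end of the path.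

Which atoms move in the saddle point's mode? The computed structure has a single imaginary frequency of 472i cm-1. Of the stretching of the three forming and breaking bonds in the imaginary mode, C6-C5 makes up 41%. Of the stretching of the three forming and breaking bonds in the imaginary mode, N2-Br1 makes up 39%. Of the stretching of the three forming and breaking bonds in the imaginary mode, C6-N2 makes up 19%.

Lengths are one scale, and I want a second one. The charges are IAO charges and the bond orders are of Wiberg's kind, in the IAO basis, at B3LYP-D3(BJ)/ma-def2-SVP (with p functions on hydrogen).

I take the two breaking bonds as a pair. The bond order of C6-C5 at the transition state, 0.51, is larger than that of N2-Br1, 0.31. The bond that forms appears as C6-N2 with a bond order of 0.26 at the transition state. Around C5 I note C5-N2 with a bond order of 1.77 and C5-O7 with a bond order of 1.62.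

How far has each bond come? C6-N2 stands at 25% of its change in bond order. C6-C5 stands at 44% of its change in bond order. N2-Br1 stands at 66% of its change in bond order. Bond breaking has thus come further than bond forming, whereas the forecaster expected the two to have come about equally far. The three forming and breaking bonds have made 45% of their change in bond order on average. The step has a synchronicity of 0.77 at the transition state. The blind forecast that the transition state would be central holds: this is a central transition state.

Now the sequence. At the transition state, N2-Br1 is further along than C6-N2, and at the transition state, N2-Br1 is further along than C6-C5. Along the path N2-Br1 changes before C6-N2. The path runs in one stage.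

Next I look at the charges, atom by atom. On Br1 the computed values are -0.10 e on Br1 at the reactant end of the path and -0.70 e on Br1 at the transition state. On N2 I read -0.58 e on N2 at the reactant end of the path and -0.36 e on N2 at the transition state. On C5 I read 0.39 e on C5 at the reactant end of the path and 0.43 e on C5 at the transition state.

The structure is settled, so I allow myself the energy. Energies are given in electronic energy with zero-point energy at PBE0-D3(BJ)/def2-TZVP//B3LYP-D3(BJ)/ma-def2-SVP (with p functions on hydrogen) in a conductor-like polarizable continuum model of water, unless something else is named, and a barrier is counted from the reactant at its lowest located minimum; the geometries were optimised in that medium too.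

I want the step as a whole before its barrier. The calculation gives a -33.7 kcal/mol reaction energy in electronic energy with zero-point energy between the separate, relaxed molecules of the two sides at PBE0-D3(BJ)/def2-TZVP//B3LYP-D3(BJ)/ma-def2-SVP (with p functions on hydrogen) in a conductor-like polarizable continuum model of water.

What does the continuum do? Going from the gas phase to a conductor-like polarizable continuum model of dichloromethane at B3LYP-D3(BJ)/ma-def2-SVP (with p functions on hydrogen), both on the geometries optimised in a conductor-like polarizable continuum model of water, in electronic energy, lowers the barrier, counted from the reactant at its lowest located minimum, by 2.6 kcal/mol. Going from the gas phase to a conductor-like polarizable continuum model of acetonitrile at B3LYP-D3(BJ)/ma-def2-SVP (with p functions on hydrogen), both on the geometries optimised in a conductor-like polarizable continuum model of water, in electronic energy, lowers the barrier, counted from the reactant at its lowest located minimum, by 3.3 kcal/mol. Going from the gas phase to a conductor-like polarizable continuum model of water at B3LYP-D3(BJ)/ma-def2-SVP (with p functions on hydrogen), both on the geometries optimised in a conductor-like polarizable continuum model of water, in electronic energy, lowers the barrier, counted from the reactant at its lowest located minimum, by 3.4 kcal/mol.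

Now the height itself. In the calculation, keeping the structures of the saddle point and of the minima on both sides as B3LYP-D3(BJ)/ma-def2-SVP (with p functions on hydrogen) gave them, the barrier in electronic energy with zero-point energy above the reactant at its lowest located minimum in a conductor-like polarizable continuum model of water is 14.1 kcal/mol at B3LYP-D3(BJ)/ma-def2-SVP (with p functions on hydrogen), 12.5 kcal/mol at B3LYP-D3(BJ)/def2-TZVP, 17.6 kcal/mol at M06-2X/def2-TZVP, 18.0 kcal/mol at ωB97X-D/def2-TZVP and 16.3 kcal/mol at PBE0-D3(BJ)/def2-TZVP. The blind forecast of 20.0 kcal/mol for the barrier in electronic energy with zero-point energy above the reactant at its lowest located minimum at PBE0-D3(BJ)/def2-TZVP//B3LYP-D3(BJ)/ma-def2-SVP (with p functions on hydrogen) in a conductor-like polarizable continuum model of water came out 3.7 kcal/mol too high.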